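Let us start with what we can read off the board. Here are the two molecules as drawn, `CC(=O)/[CH:6]=[N+:8](/C)[O-:5]` and `C1CC([CH:9]=[CH2:3])C1`. In the dipole, C6 bears an acetyl group and a hydrogen, N8 bears a methyl group and the formal positive charge, and O5 bears the formal negative charge. In the alkene, C9 bears a cyclobutyl ring and a hydrogen, and C3 is a bare methylene end.

Two bonds form on every path, and they close a ring of five atoms. What we have to settle is which alkene carbon goes to C6. On the two substituted carbon at oxygen paths, C6-C3 forms and O5-C9 forms. On the two substituted carbon at carbon paths, C6-C9 forms and O5-C3 forms. On all four, C6-N8 drops to a single bond and C3-C9 drops to a single bond. We draw the exo substituted carbon at oxygen path as `CC(=O)/[CH:6]=[N+:8](/C)[O-:5].C1CC([CH:9]=[CH2:3])C1>>CC(=O)[C@H:6]1[N:8](C)[O:5][C@@H:9](C2CCC2)[CH2:3]1` and the exo substituted carbon at carbon path as `CC(=O)/[CH:6]=[N+:8](/C)[O-:5].C1CC([CH:9]=[CH2:3])C1>>CC(=O)[C@@H:6]1[N:8](C)[O:5][CH2:3][C@@H:9]1C1CCC1`. Each of these has an endo partner. On the endo paths the cyclobutyl ring points to the side of the dipole's middle atom, and on the exo paths it points away from it. The four products are `CC(=O)[C@@H]1C[C@H](C2CCC2)ON1C` and `CC(=O)[C@@H]1C[C@@H](C2CCC2)ON1C` for the exo and endo substituted carbon at oxygen paths, then `CC(=O)[C@H]1[C@@H](C2CCC2)CON1C` and `CC(=O)[C@H]1[C@H](C2CCC2)CON1C` for the exo and endo substituted carbon at carbon paths.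

From the structures alone one would expect the acetyl group to pull electron density out of the dipole. The forecaster reasoned that the dipole should then react through an empty orbital concentrated on C6. It reasoned that the filled orbital of the alkene would be concentrated on C3. The forecaster thought that C6 meeting C3 and O5 meeting C9 should be the best orbital match. It judged that joining two substituted centres at C6 and C9 should cost more than joining a substituted centre to a bare one. The forecaster expected that both substituted carbon at oxygen paths would lie below both substituted carbon at carbon paths. The forecaster argued that a plain alkyl ring would bring nothing to offset the endo arrangement. The forecaster expected that each exo path would lie below its endo partner.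

The level is ωB97M-V/def2-TZVP//B3LYP-D3(BJ)/def2-SVP in the gas phase, the energies are given in electronic energy and a barrier is counted from the separated molecules, unless something else is named. On the sequence of the four paths, the blind forecast that the barriers would rise in the order the exo substituted carbon at oxygen path, the endo substituted carbon at oxygen path, the exo substituted carbon at carbon path and the endo substituted carbon at carbon path does not hold: in rising order of the barrier in electronic energy above the separated molecules at ωB97M-V/def2-TZVP//B3LYP-D3(BJ)/def2-SVP in the gas phase: the exo substituted carbon at oxygen path, 11.1 kcal/mol; the endo substituted carbon at oxygen path, 12.2 kcal/mol, and the endo substituted carbon at carbon path, 13.1 kcal/mol, about the same; the exo substituted carbon at carbon path, 14.5 kcal/mol.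

We take the substituted carbon at oxygen pair side by side. The barrier in electronic energy above the separated molecules at ωB97M-V/def2-TZVP//B3LYP-D3(BJ)/def2-SVP in the gas phase of the endo substituted carbon at oxygen path lies 1.1 kcal/mol above that of the exo substituted carbon at oxygen path, and the exo substituted carbon at oxygen path is favoured over the endo substituted carbon at oxygen path, of the paths computed. Across all four paths the calculation has a range of 3.4 kcal/mol between the lowest and the highest value of the barrier in electronic energy above the separated molecules at ωB97M-V/def2-TZVP//B3LYP-D3(BJ)/def2-SVP in the gas phase in the series.

Now the transition states themselves: how far have the bonds come? To speak of that, by bond order is meant the Wiberg bond order in the IAO basis, at B3LYP-D3(BJ)/def2-SVP. C6-C3 has covered 40% of the way to its product bond order at the transition state of the exo substituted carbon at oxygen path, and O5-C9 has covered 37% of the way to its product bond order. At the transition state of the exo substituted carbon at oxygen path, C6-C3 and O5-C9 are about equally far along, with a synchronicity of 0.95 at the transition state of the exo substituted carbon at oxygen path. For its endo partner the calculation has a synchronicity of 0.97 at the transition state of the endo substituted carbon at oxygen path. On average the two forming bonds stand at 39% of their change in bond order at the transition state of the endo substituted carbon at oxygen path. The transition state of the exo substituted carbon at oxygen path is early, and the transition state of the endo substituted carbon at oxygen path is early.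

Across the fork, C6-C9 has covered 39% of the way to its product bond order at the transition state of the exo substituted carbon at carbon path, and O5-C3 has covered 42% of the way to its product bond order. On average the two forming bonds stand at 42% of their change in bond order at the transition state of the endo substituted carbon at carbon path. The transition state of the exo substituted carbon at carbon path is central, and the transition state of the endo substituted carbon at carbon path is central.

Now we turn to the products, each taken as a separate, relaxed molecule. In the calculation, in rising order of the reaction energy in electronic energy between the separate, relaxed molecules of the two sides at ωB97M-V/def2-TZVP//B3LYP-D3(BJ)/def2-SVP in the gas phase: the exo substituted carbon at oxygen path, -36.0 kcal/mol, and the endo substituted carbon at oxygen path, -35.1 kcal/mol, about the same; the endo substituted carbon at carbon path, -33.1 kcal/mol; the exo substituted carbon at carbon path, -31.3 kcal/mol.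

Does the reaction energy go along with the barrier here?

Among the four paths, in every pair that differs in both, the lower barrier in electronic energy above the separated molecules at ωB97M-V/def2-TZVP//B3LYP-D3(BJ)/def2-SVP in the gas phase goes with the lower reaction energy between the separate, relaxed molecules of the two sides; in one further pair the barrier differs though the reaction energy does not.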